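Two bonds have to form in `C[C:6](C#N)=[N+:2]=[N-:4].O=S(=O)(c1ccc(Cl)cc1)[C:7]#[N:3]>>C[C@:6]1(C#N)[N:2]=[N:4][N:3]=[C:7]1S(=O)(=O)c1ccc(Cl)cc1`: C6-C7 and N4-N3. No bond is drawn as breaking outright. C6-N2 drops to a single bond, and C7-N3, a triple bond on the left, stands as a double bond on the right. C6 carries the methyl and cyano groups, and C7 carries the sulfonyl group with its chlorophenyl ring. The product holds a ring of five atoms: C6, N2, N4, N3 and C7. The step drawn here, read from left to right, is a 1,3-dipolar cycloaddition of a diazo compound to a cyano group.

One saddle point joins the two ends of this step, yet its height can be quoted as several numbers, all correct. How high is it? How does the figure move from one kind of energy to the next, and where does the count begin? Energies are given in electronic energy at ωB97M-V/def2-TZVP//B3LYP-D3(BJ)/def2-SVP in the gas phase and a barrier is counted from the separated molecules, unless something else is named. On this convention the step has a barrier of 12.0 kcal/mol above the separated molecules, in electronic energy at ωB97M-V/def2-TZVP//B3LYP-D3(BJ)/def2-SVP in the gas phase.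

Each further kind of energy is a new reading of that same saddle point. The next rung is a barrier of 12.8 kcal/mol above the separated molecules, in electronic energy with zero-point energy at ωB97M-V/def2-TZVP//B3LYP-D3(BJ)/def2-SVP in the gas phase. Then comes a barrier of 12.2 kcal/mol above the separated molecules, in enthalpy at ωB97M-V/def2-TZVP//B3LYP-D3(BJ)/def2-SVP in the gas phase. The turn to free energy brings a barrier of 26.8 kcal/mol above the separated molecules, in free energy (harmonic, 1 atm) at ωB97M-V/def2-TZVP//B3LYP-D3(BJ)/def2-SVP in the gas phase. The treatment of low modes after Grimme gives each vibration an entropy between that of a harmonic oscillator and that of a free rotor, the closer to the rotor the softer the vibration, while zero-point energy and enthalpy stay harmonic. That treatment yields a barrier of 27.5 kcal/mol above the separated molecules, in free energy (low modes after Grimme, 1 atm) at ωB97M-V/def2-TZVP//B3LYP-D3(BJ)/def2-SVP in the gas phase. Both free energies can also be quoted for the other standard state. The harmonic treatment then gives a barrier of 24.9 kcal/mol above the separated molecules, in free energy (harmonic, 1 M) at ωB97M-V/def2-TZVP//B3LYP-D3(BJ)/def2-SVP in the gas phase. The treatment after Grimme then gives a barrier of 25.6 kcal/mol above the separated molecules, in free energy (low modes after Grimme, 1 M) at ωB97M-V/def2-TZVP//B3LYP-D3(BJ)/def2-SVP in the gas phase.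

All of these figures start from the separated molecules. Where else can the count begin? The calculation puts the step at a barrier of 19.7 kcal/mol above the complex of the two partners, in electronic energy at ωB97M-V/def2-TZVP//B3LYP-D3(BJ)/def2-SVP in the gas phase. The same zero carries a barrier of 23.2 kcal/mol above the complex of the two partners, in free energy (harmonic, 1 atm) at ωB97M-V/def2-TZVP//B3LYP-D3(BJ)/def2-SVP in the gas phase. With the low modes after Grimme, the figure is a barrier of 21.8 kcal/mol above the complex of the two partners, in free energy (low modes after Grimme, 1 atm) at ωB97M-V/def2-TZVP//B3LYP-D3(BJ)/def2-SVP in the gas phase.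

Where does the step lead? The step has a -2.1 kcal/mol reaction energy between the minima at the two ends of the path, in electronic energy at B3LYP-D3(BJ)/def2-SVP in the gas phase. The step ends with a -8.5 kcal/mol reaction energy between the minima at the two ends of the path, in electronic energy at ωB97M-V/def2-TZVP//B3LYP-D3(BJ)/def2-SVP in the gas phase.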